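Two bonds have to be made in `FC(F)(F)[C:3]([CH:5]=[CH2:2])=[O:8].CCS[CH:7]=[CH2:4]>>CCS[C@@H:7]1[O:8][C:3](C(F)(F)F)=[CH:5][CH2:2][CH2:4]1`: C2-C4 and O8-C7. Of the bonds already there, C3-O8, C2-C5 and C4-C7 each drops to a single bond, and C5-C3 rises to a double bond. The step drawn here, read from left to right, is a hetero-Diels-Alder reaction of a heterodiene with an alkene. C7 carries the ethylthio group and C3 the trifluoromethyl group. Closing C2-C4 and O8-C7 gives a six-membered ring of O8, C3, C5, C2, C4 and C7 in the product.

The transition state here is exo, with ethylthio as the reference group, and its reacting atoms form a ring of six atoms. The saddle point and the minima on both sides were optimised at B3LYP-D3(BJ)/def2-SVP in the gas phase. Every other level below is a single point on those geometries.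

Open questions: how high is the barrier, and what is the reaction energy? What does each other level give for both, and how far is each barrier from the one at the geometry's own level?

Convention for these notes: unless something else is named, barriers are counted from the separated molecules and given in electronic energy, in the gas phase, at B3LYP-D3(BJ)/def2-SVP. The geometry's own level has a 4.6 kcal/mol barrier in electronic energy above the separated molecules at B3LYP-D3(BJ)/def2-SVP in the gas phase. For the whole step it has a reaction energy that comes to -38.6 kcal/mol in electronic energy between the separate, relaxed molecules of the two sides at B3LYP-D3(BJ)/def2-SVP in the gas phase.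

Now one basis set after another. The first single point changes the basis set alone and returns a 5.0 kcal/mol barrier in electronic energy above the separated molecules at B3LYP-D3(BJ)/6-31G(d)//B3LYP-D3(BJ)/def2-SVP in the gas phase. Its counterpart for the whole step is a reaction energy that comes to -38.1 kcal/mol in electronic energy between the separate, relaxed molecules of the two sides at B3LYP-D3(BJ)/6-31G(d)//B3LYP-D3(BJ)/def2-SVP in the gas phase. Set against B3LYP-D3(BJ)/def2-SVP, B3LYP-D3(BJ)/6-31G(d)//B3LYP-D3(BJ)/def2-SVP moves the barrier, counted from the separated molecules, by 0.4 kcal/mol: the two values count as about the same; both barriers are in electronic energy in the gas phase.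

Staying with that basis set, two other functionals come next. The calculation gives a 12.1 kcal/mol barrier in electronic energy above the separated molecules at B3LYP/6-31G(d)//B3LYP-D3(BJ)/def2-SVP in the gas phase. Beside it stands a reaction energy that comes to -30.0 kcal/mol in electronic energy between the separate, relaxed molecules of the two sides at B3LYP/6-31G(d)//B3LYP-D3(BJ)/def2-SVP in the gas phase. Set against B3LYP-D3(BJ)/def2-SVP, B3LYP/6-31G(d)//B3LYP-D3(BJ)/def2-SVP raises the barrier, counted from the separated molecules, by 7.5 kcal/mol; both barriers are in electronic energy in the gas phase.

The second of the two has a 9.5 kcal/mol barrier in electronic energy above the separated molecules at M06-2X/6-31G(d)//B3LYP-D3(BJ)/def2-SVP in the gas phase. For the whole step there is a reaction energy that comes to -43.9 kcal/mol in electronic energy between the separate, relaxed molecules of the two sides at M06-2X/6-31G(d)//B3LYP-D3(BJ)/def2-SVP in the gas phase. Set against B3LYP-D3(BJ)/def2-SVP, M06-2X/6-31G(d)//B3LYP-D3(BJ)/def2-SVP raises the barrier, counted from the separated molecules, by 4.9 kcal/mol; both barriers are in electronic energy in the gas phase.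

Back on the basis set of the geometry's own level, a different functional yields a 3.1 kcal/mol barrier in electronic energy above the separated molecules at PBE0-D3(BJ)/def2-SVP//B3LYP-D3(BJ)/def2-SVP in the gas phase. With it comes a reaction energy that comes to -47.4 kcal/mol in electronic energy between the separate, relaxed molecules of the two sides at PBE0-D3(BJ)/def2-SVP//B3LYP-D3(BJ)/def2-SVP in the gas phase. Set against B3LYP-D3(BJ)/def2-SVP, PBE0-D3(BJ)/def2-SVP//B3LYP-D3(BJ)/def2-SVP lowers the barrier, counted from the separated molecules, by 1.5 kcal/mol; both barriers are in electronic energy in the gas phase.

The final single point changes both functional and basis set, and it returns a 12.8 kcal/mol barrier in electronic energy above the separated molecules at ωB97M-V/def2-TZVP//B3LYP-D3(BJ)/def2-SVP in the gas phase. The whole step then has a reaction energy that comes to -36.6 kcal/mol in electronic energy between the separate, relaxed molecules of the two sides at ωB97M-V/def2-TZVP//B3LYP-D3(BJ)/def2-SVP in the gas phase. Set against B3LYP-D3(BJ)/def2-SVP, ωB97M-V/def2-TZVP//B3LYP-D3(BJ)/def2-SVP raises the barrier, counted from the separated molecules, by 8.2 kcal/mol; both barriers are in electronic energy in the gas phase.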